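Trust only what the drawing can show, and start at the reactant end of the path, with the two molecules on the left of the arrow: `Fc1cccc([C:6]#[N+:5][O-:3])c1.CO[C:8]#[C:9]C>>CO[c:8]1[o:3][n:5][c:6](-c2cccc(F)c2)[c:9]1C`. As drawn, from left to right, this step is a 1,3-dipolar cycloaddition of a nitrile oxide to an alkyne. On the left, C6 carries the fluorophenyl ring and is triple-bonded to N5; N5 bears the formal positive charge and is joined to O3, which bears the formal negative charge. In the other molecule C8 and C9 share a triple bond; C8 bears the methoxy group and C9 the methyl group. Two bonds must form, C6-C9 and O3-C8. On the right of the arrow stands a ring of five atoms, running O3, N5, C6, C9, C8 and back to O3, with the fluorophenyl ring still on C6, the methyl group still on C9 and the methoxy group still on C8. C6-N5 and C9-C8, both drawn triple on the left, both lie in that ring on the right.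

A drawing holds no heights and no timing, so those must come from the calculation. Two conventions need fixing. Unless something else is named, an energy here is an electronic energy at B3LYP-D3(BJ)/def2-SVP in the gas phase and a barrier is counted from the complex of the two partners. By bond order is meant the Wiberg bond order in the IAO basis.

How far apart are C6 and C9 at the outset, and O3 and C8? The point at 3% of the stretch of the path in which the bonds change has an electronic energy at B3LYP-D3(BJ)/def2-SVP in the gas phase of 15.5 kcal/mol above the complex of the two partners, with 2.46 Å for C6-C9 (bond order 0.09), 2.64 Å for O3-C8 (0.06).

A sceptic wants the top of the climb next. Where does the transition state lie? The transition state is reached at 19% of the stretch of the path in which the bonds change. How far have the bond changes come there? Judged by how far the bond changes have come at the transition state, 17% on average (under 40% early, over 60% late), the transition state is early; the per cent of the stretch says where it lies on the way, which is another measure. And how high is it? The climb comes out as a barrier of 18.8 kcal/mol above the complex of the two partners, in electronic energy at B3LYP-D3(BJ)/def2-SVP in the gas phase. Beside it stands a barrier of 21.4 kcal/mol above the complex of the two partners, in electronic energy at ωB97M-V/def2-TZVP//B3LYP-D3(BJ)/def2-SVP in the gas phase.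

The bonds themselves remain to be checked. Do C6-C9 and O3-C8 change together, or one after the other? Along the path C6-C9 changes before O3-C8. Where is each of them half changed? C6-C9 is half changed at 39% of the stretch of the path in which the bonds change, and O3-C8 is half changed at 61% of that stretch. The path has a single stage.

What lengths and bond orders do C6-C9 and O3-C8 show at the middle of the stretch? The point at 50% of the stretch of the path in which the bonds change has an electronic energy at B3LYP-D3(BJ)/def2-SVP in the gas phase of 1.9 kcal/mol below the complex of the two partners, with 1.76 Å for C6-C9 (bond order 0.81), 2.18 Å for O3-C8 (0.45). From the point at 50% of that stretch the energy has 78.7 kcal/mol yet to fall to the minimum at the product end of the path. The calculation closes on a reaction energy of -80.6 kcal/mol between the minima at the two ends of the path, in electronic energy at B3LYP-D3(BJ)/def2-SVP in the gas phase.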